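`N#[C:5][CH:7](N)[C:2](N)=[O:4]`

Let us start with the bonds. C5-O4 forms and C7-C5 breaks: the cyano carbon C5 leaves the carbon C7 and ends up on the carbonyl oxygen O4. We draw the reactant as `N#[C:5][CH:7](N)[C:2](N)=[O:4]`. C7 carries the cyano group, an amino group, one hydrogen and the amide carbon C2, and C2 carries O4 and its own amino group. In the product, `N#[C:5][O:4]/[C:2](N)=[CH:7]/N`, the cyano group hangs on O4. Between the two drawings C7-C2 rises to a double bond and C2-O4 drops to a single bond. So the whole event involves four atoms, C5, C7, C2 and O4, and at the saddle point these reacting atoms form a ring of four atoms.

Now we come to what we want from this step. The saddle point and the minima on both sides of it were optimised at B3LYP-D3(BJ)/def2-SVP in the gas phase, and the two other levels are single points on those structures. How high is the climb at each level? How does the number differ from one level to the next? And where does the product end of the path lie?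

Before any energy goes on the board, we fix our convention: barriers are counted from the minimum at the reactant end of the path; unless something else is named they are given in electronic energy, in the gas phase, at B3LYP-D3(BJ)/def2-SVP.

For the height of the saddle point, the barrier in electronic energy above the minimum at the reactant end of the path in the gas phase, always with the saddle point and the minima on both sides as optimised at B3LYP-D3(BJ)/def2-SVP, comes to 79.8 kcal/mol at B3LYP-D3(BJ)/def2-SVP, 81.2 kcal/mol at M06-2X/def2-TZVP and 81.1 kcal/mol at ωB97M-V/def2-TZVP.

We take the shifts one level at a time. For the M06-2X single points, going from B3LYP-D3(BJ)/def2-SVP to M06-2X/def2-TZVP//B3LYP-D3(BJ)/def2-SVP, in electronic energy in the gas phase, raises the barrier, counted from the minimum at the reactant end of the path, by 1.3 kcal/mol. For the ωB97M-V single points, going from B3LYP-D3(BJ)/def2-SVP to ωB97M-V/def2-TZVP//B3LYP-D3(BJ)/def2-SVP, in electronic energy in the gas phase, raises the barrier, counted from the minimum at the reactant end of the path, by 1.3 kcal/mol.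

That leaves the product end of the path. At the geometry's own level the calculation finds a reaction energy of 40.0 kcal/mol in electronic energy between the minima at the two ends of the path at B3LYP-D3(BJ)/def2-SVP in the gas phase. Beside it on the board we write a reaction energy of 37.5 kcal/mol in electronic energy between the minima at the two ends of the path at M06-2X/def2-TZVP//B3LYP-D3(BJ)/def2-SVP in the gas phase. The third entry in that column is a reaction energy of 40.7 kcal/mol in electronic energy between the minima at the two ends of the path at ωB97M-V/def2-TZVP//B3LYP-D3(BJ)/def2-SVP in the gas phase.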